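Before anything happens, look at what stands on and next to the reacting atoms in this pair: `FC(F)[C:3]#[N+:8][S-:2].C[C:6](C)=[CH:1]OC(F)(F)F>>C[C:6]1(C)[C:3](C(F)F)=[N:8][S:2][C@@H:1]1OC(F)(F)F`. The step drawn here, read from left to right, is a 1,3-dipolar cycloaddition of a nitrile sulfide to an alkene.

What does the nitrile sulfide carry? Its chain runs C3, N8, S2. C3 bears a difluoromethyl group, a carbon with two fluorines and one hydrogen, and a triple bond ties C3 to N8. N8 has a formal positive charge, and S2, at the end of the chain, has a formal negative charge and no other neighbour. And the alkene? Its double bond joins C6 and C1, and you can see that the two ends differ. C6 carries two methyl groups, while C1 carries one hydrogen and an oxygen, and that oxygen leads on to a trifluoromethyl group.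

Now the right-hand side, a single neutral molecule. What is new there? C3-C6 forms, joining the carbon end of the nitrile sulfide to the alkene carbon with the two methyl groups. S2-C1 forms as well, joining the sulfur to the alkene carbon with the oxygen. Which bonds are gone? None breaks outright: C6-C1 drops to a single bond, and C3-N8, triple on the left, is drawn double on the right. The formal charges on N8 and S2 have disappeared from the drawing. The ring that closes has five atoms: C6, C3, N8, S2 and C1. C1 now has four different neighbours, and the product is drawn with one set configuration there.

The energies are electronic, in the gas phase; only the level of the energy changes: the geometries are those of B3LYP-D3(BJ)/def2-SVP; each reaction energy is taken between the separate, relaxed molecules of the two sides. At B3LYP-D3(BJ)/def2-SVP this step's reaction energy is -50.3 kcal/mol; at ωB97M-V/def2-TZVP it is -59.0 kcal/mol; that is a shift of -8.7 kcal/mol. Within the class, over 792 counted steps, the same change of level shifts the reaction energy by -7.6 kcal/mol in the median, by -9.4 kcal/mol to -6.3 kcal/mol in eight of ten; this step is among those counted and lies inside that span. For a further step in this class, the class's rule gives its reaction energy at ωB97M-V/def2-TZVP as the one at B3LYP-D3(BJ)/def2-SVP less 7.6 kcal/mol, usually to within 1.8 kcal/mol (how far the span above reaches from its median); such a margin covers the move from one level to the other and says nothing of the error left at the second. This step by the rule: -50.3 kcal/mol less 7.6 kcal/mol comes to -57.9 kcal/mol, where ωB97M-V/def2-TZVP gives -59.0 kcal/mol, a gap of 1.1 kcal/mol, inside the margin.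

How often such an estimate holds was counted on some computed cases of the class; for further cases it may hold less often.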